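The forecaster's first thought on seeing `C1CO[B:8]([CH3:4])O1.O=[N+]([O-])c1cccc([C:9](=[O:5])[OH:2])c1>>[CH4:4].O=[N+]([O-])c1cccc([C:9]([O:5][B:8]2OCCO2)=[O:2])c1` went to the boron atom. As drawn, from left to right, this step is a protonolysis of a carbon-boron bond by a carboxylic acid through a six-membered ring. Partner A is `[CH3:4][B:8]1OCCO1`, which bears C4 and B8, and partner B is `[O:5]=[C:9]([OH:2])c1cccc([N+](=O)[O-])c1`, which bears O2, H2, O5 and C9. B8 bears the methyl carbon C4 and belongs to a five-membered ring with two oxygen atoms. C9 carries O2 and O5, H2 is bonded to O2, and a nitro group stands on the benzene ring.

How should the bonds move? The forecaster pictured O5 coordinating to the empty p orbital of B8. That contact would make boron four-coordinate and push electron density into C4. H2 would pass from O2 to C4 in the same cyclic transition state, through a ring of B8, O5, C9, O2, H2 and C4.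

How hard should that be? The forecaster reasoned that the oxygen atoms of the boron ring would donate lone-pair density to boron and dampen its Lewis acidity. That should weaken the bonding of O5 to B8 and raise the barrier. The nitro group should help proton delivery to C4. A methyl carbon would be a very poor proton acceptor, and the forecaster judged that the proton transfer would be the hard part.

What should the transition state look like? The forecaster expected the proton transfer to happen while B8-C4 was still substantially intact. B8-C4 should be stretched past its normal length but not gone, and B8-O5 should be partly formed. The forecaster concluded that the transition state would be central.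

How long are the changing bonds in the optimised structure? The breaking bond runs from B8-C4 at 1.56 Å at the reactant end of the path to B8-C4 at 1.82 Å at the transition state. The forecast of 2.05 Å for B8-C4 was 0.23 Å too long. The forming bond appears as B8-O5 at 1.54 Å. The forecast of 1.72 Å for B8-O5 was 0.18 Å too long. The hydrogen in transit shows H2-O2 at 1.28 Å, beside C4-H2 at 1.36 Å.

How high is the climb? Here the level is ωB97M-V/def2-TZVP//B3LYP-D3(BJ)/def2-SVP in the gas phase, energies are told in free energy (harmonic, 1 M) and a barrier is measured from the complex of the two partners, save where something else is named. For the electronic account of the two partners, the 50.8 kcal/mol of electronic energy to distort partner A, the 35.6 kcal/mol of electronic energy to distort partner B and the electronic interaction energy of -64.1 kcal/mol between them add up to the barrier of 22.3 kcal/mol in electronic energy above the separated molecules at B3LYP-D3(BJ)/def2-SVP in the gas phase. Across the step lies a reaction energy of -12.3 kcal/mol at ωB97M-V/def2-TZVP//B3LYP-D3(BJ)/def2-SVP in the gas phase, in free energy (harmonic, 1 M), between the minima at the two ends of the path. The passage itself demands a 36.9 kcal/mol barrier at ωB97M-V/def2-TZVP//B3LYP-D3(BJ)/def2-SVP in the gas phase, in free energy (harmonic, 1 M), above the complex of the two partners. The blind forecast of 32.0 kcal/mol for the barrier in free energy (harmonic, 1 M) above the complex of the two partners at ωB97M-V/def2-TZVP//B3LYP-D3(BJ)/def2-SVP in the gas phase was 4.9 kcal/mol too low.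

Which place on the path does the transition state take? The bond orders are of Wiberg's kind, in the IAO basis and the charges are IAO charges, at B3LYP-D3(BJ)/def2-SVP. Of the new bonds, B8-O5 stands at 69% of its change in bond order at the transition state and C4-H2 stands at 38% of its change in bond order. Of the old bonds, B8-C4 stands at 42% of its change in bond order and H2-O2 stands at 48% of its change in bond order. The four forming and breaking bonds have made 49% of their change in bond order on average. The blind forecast that the transition state would be central holds: the transition state is central.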